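Let us start with what is on the board. The nitrone `C/[N+:3]([O-:1])=[CH:4]/c1ccccc1Cl` has O1 and a methyl group on N3, and C4 bears an ortho-chlorophenyl ring and one hydrogen. The alkyne `COC[C:9]#[CH:5]` ends in C5, which bears a hydrogen, and its other triple-bond carbon, C9, carries a methoxymethyl group. Each molecule offers two ends, and that gives us a fork. On one path the new bonds are C4-C5 and O1-C9, with the substituted carbon at oxygen: `C/[N+:3]([O-:1])=[CH:4]/c1ccccc1Cl.COC[C:9]#[CH:5]>>COC[C:9]1=[CH:5][C@H:4](c2ccccc2Cl)[N:3](C)[O:1]1`. On the other path the new bonds are C4-C9 and O1-C5, with the substituted carbon at carbon: `C/[N+:3]([O-:1])=[CH:4]/c1ccccc1Cl.COC[C:9]#[CH:5]>>COC[C:9]1=[CH:5][O:1][N:3](C)[C@H:4]1c1ccccc1Cl`. Two bonds form on each path, and a ring of five atoms closes. On both paths C4-N3 drops to a single bond, and C5 and C9 stay joined by a double bond in the ring.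

The forecaster reasoned that the aryl ring and the methyl group would leave C4 as the most encumbered atom of the dipole. It reasoned that bringing C9 with its methoxymethyl arm up to C4 would force two substituted centres together. The forecaster argued that the methoxymethyl group would meet less resistance next to the small oxygen end. The forecaster mistakenly pictured the filled orbital of the nitrone with its largest lobe on C4, though in a nitrone that lobe is on the oxygen, and it pictured the accepting orbital of the alkyne with its largest lobe on C5. It inferred from that mistaken picture of the nitrone that matching large lobe with large lobe would again pair C4 with C5 and O1 with C9. The forecaster judged that C5 would be only weakly polarized and that this would limit the gap between the two barriers. The forecaster expected that the path with the substituted carbon at oxygen would have the lower barrier.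

Unless something else is named, barriers are counted from the separated molecules and given in electronic energy, in the gas phase, at ωB97M-V/def2-TZVP//B3LYP-D3(BJ)/def2-SVP. The blind forecast that the substituted carbon at oxygen path would have the lower barrier holds: the barrier in electronic energy above the separated molecules at ωB97M-V/def2-TZVP//B3LYP-D3(BJ)/def2-SVP in the gas phase on the substituted carbon at oxygen path, 12.0 kcal/mol, is lower than that on the substituted carbon at carbon path, 13.8 kcal/mol. On the size of the gap, the blind forecast of 2.5 kcal/mol for the gap by which the substituted carbon at oxygen path would lie below the other, both barriers taken in electronic energy above the separated molecules at ωB97M-V/def2-TZVP//B3LYP-D3(BJ)/def2-SVP in the gas phase, came out 0.7 kcal/mol too large, which counts as a hit.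

Now we follow each path to its transition state, where the reacting atoms form a ring of five atoms. By bond order is meant the Wiberg bond order in the IAO basis, at B3LYP-D3(BJ)/def2-SVP. We begin with the path that has C4 meeting C5. The optimised structure there has lengths of 2.16 Å for C4-C5 and 2.10 Å for O1-C9 at the transition state of the substituted carbon at oxygen path. C4-C5 has made 36% of its change in bond order, and O1-C9 has made 30% of its change in bond order. We turn to the path that has C4 meeting C9. Its saddle point shows lengths of 2.25 Å for C4-C9 and 2.01 Å for O1-C5 at the transition state of the substituted carbon at carbon path. C4-C9 has made 32% of its change in bond order, and O1-C5 has made 34% of its change in bond order. O1-C5 and C4-C9 are about equally far along at the transition state of the substituted carbon at carbon path. On where the two saddle points stand along their paths, the transition state is early in both paths.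

We can now set the two paths side by side. The substituted carbon at oxygen path is favoured over the substituted carbon at carbon path, of the paths computed. In numbers, the barrier in electronic energy above the separated molecules at ωB97M-V/def2-TZVP//B3LYP-D3(BJ)/def2-SVP in the gas phase of the substituted carbon at oxygen path lies 1.8 kcal/mol below that of the substituted carbon at carbon path. The two ring products remain to compare. The reaction energy in electronic energy between the separate, relaxed molecules of the two sides at ωB97M-V/def2-TZVP//B3LYP-D3(BJ)/def2-SVP in the gas phase on the substituted carbon at carbon path, -49.6 kcal/mol, and that on the substituted carbon at oxygen path, -50.4 kcal/mol, are about the same. For a second look at the two barriers, the barrier in electronic energy above the separated molecules at B3LYP-D3(BJ)/def2-SVP in the gas phase on the substituted carbon at carbon path, 9.0 kcal/mol, and that on the substituted carbon at oxygen path, 8.1 kcal/mol, are about the same.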